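We have one bond to make and one to break on this board: `c1coc2c1c(OC)c(C(/C=C/c1ccc(Cl)cc1)=O)[c:7](c2Br)[O-:8].[CH3:5][Cl:2]>>c12c(c([c:7]([O:8][CH3:5])c(c2occ1)Br)C(/C=C/c1ccc(Cl)cc1)=O)OC.[Cl-:2]`. O8-C5 forms and C5-Cl2 breaks. In the substrate the negative charge stands on O8, which is bonded to C7, and C5 is the methyl carbon of the chloromethane, bonded to Cl2. In the product O8 carries C5 as a methyl group, and Cl2 stands alone as chloride with the negative charge. The bromine on the ring and the side chain with its carbonyl group are drawn unchanged on both sides.

The step is an SN2 attack on an alkyl halide by an aryloxide.

How high is the one saddle point between these two sides? And which number do we quote for it, when the kind of energy can change and the count can begin in more than one place?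

For the numbers on this board we take the setting: gas-phase electronic energy, with barriers counted from the isolated molecules, where nothing else is named. OrbMol v2 (a neural network potential) produced both energies and geometries. The calculation gives the step a barrier that comes to 10.4 kcal/mol above the separated molecules, in electronic energy. The path began from a single initial conformer.

We leave the bare electronic energy and turn to free energy. The treatment of low modes after Grimme gives each vibration an entropy between that of a harmonic oscillator and that of a free rotor, nearer the rotor the softer the vibration, while zero-point energy and enthalpy stay harmonic. Free energy (Grimme's treatment of low modes, 1 atm and 298 K) instead of electronic energy lifts the barrier measured from the isolated molecules by 13.0 kcal/mol. The step now carries a barrier that comes to 23.4 kcal/mol above the isolated molecules, in free energy.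

From where is the barrier counted? The two partners offer two zeros, and each has its number. Counting from the partners' complex instead of the isolated molecules puts 9.3 kcal/mol on the electronic barrier. The step then has a barrier that comes to 19.7 kcal/mol above the two partners' complex, in electronic energy. Beside it stands a barrier that comes to 21.7 kcal/mol above the partners' complex, in free energy. The potential stands in for ωB97M-V with def2-TZVPD.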